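`C/[CH:7]=[N+:1]1/CCC(=O)[N-:4]1.C/[CH:2]=[N:8]/C`

Two bonds have to be made, C7-N8 and N4-C2, and none has to be broken outright. A sceptic checks that against the drawing: `C/[CH:7]=[N+:1]1/CCC(=O)[N-:4]1.C/[CH:2]=[N:8]/C>>C[C@H:7]1[N:1]2CCC(=O)[N:4]2[C@@H:2](C)[N:8]1C`. Count the atoms before trusting anything. In `C/[CH:7]=[N+:1]1/CCC(=O)[N-:4]1` the ring holds five atoms: N1, N4, the carbonyl carbon bonded to N4, and two methylene carbons. N1 carries the formal positive charge, N4 the formal negative one, and the two are bonded directly. C7 bears a methyl group and is double-bonded to N1. In the partner, `C/[CH:2]=[N:8]/C`, C2 bears a methyl group, N8 bears another, and a double bond joins C2 to N8. The drawn product, `C[C@H:7]1[N:1]2CCC(=O)[N:4]2[C@@H:2](C)[N:8]1C`, holds a new ring of five atoms: C7, N1, N4, C2 and N8. That ring shares N1 and N4 with the old one, and both formal charges are gone. C7-N1 drops to a single bond, and N8-C2 drops to a single bond.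

As drawn, from left to right, this step is a 1,3-dipolar cycloaddition of an azomethine imine to an imine.

Three things stay open. Where does the transition state lie, how high does it stand, and what energy separates the two ends of the path? Each answer needs its terms stated. Unless something else is named, barriers are counted from the complex of the two partners and given in electronic energy, in the gas phase, at B3LYP-D3(BJ)/def2-SVP. Charges are IAO charges and bond orders are Wiberg bond orders in the IAO basis.

How far apart are C7 and N8, and N4 and C2, on the climb? 25% of the way along the stretch of the path in which the bonds change, the electronic energy at B3LYP-D3(BJ)/def2-SVP in the gas phase lies 12.9 kcal/mol above the complex of the two partners; C7-N8 measures 2.26 Å (bond order 0.18), N4-C2 measures 2.38 Å (0.14). Where, on the way to C7-N8 and N4-C2, does the transition state lie? The transition state lies at 45% of the stretch of the path in which the bonds change. At that saddle point the shape is exo: the methyl group on C2 points away from N1, the dipole's middle atom. What does that saddle point cost on the way to C7-N8 and N4-C2? The calculation gives a barrier that comes to 17.0 kcal/mol in electronic energy above the complex of the two partners at B3LYP-D3(BJ)/def2-SVP in the gas phase. Beside it stands a barrier that comes to 18.9 kcal/mol in electronic energy above the complex of the two partners at ωB97M-V/def2-TZVP//B3LYP-D3(BJ)/def2-SVP in the gas phase. How far have the two forming bonds, C7-N8 and N4-C2, come at the transition state? The two forming bonds have made 38% of their change in bond order at the transition state, on average: by that measure (under 40% early, over 60% late) it is early; where it lies on the way, in per cent of the stretch, is another measure. The path runs in one stage.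

And where do C7-N8 and N4-C2 stand just beyond that saddle point? 51% of the way along the stretch of the path in which the bonds change, the electronic energy at B3LYP-D3(BJ)/def2-SVP in the gas phase lies 16.2 kcal/mol above the complex of the two partners; C7-N8 measures 1.86 Å (bond order 0.56), N4-C2 measures 2.17 Å (0.35). At 51% of that stretch the path is not yet at its end: the energy there lies 33.7 kcal/mol above the minimum at the product end of the path. The calculation then gives a reaction energy that comes to -17.5 kcal/mol in electronic energy between the minima at the two ends of the path at B3LYP-D3(BJ)/def2-SVP in the gas phase.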